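Here is the problem as it is set. Take the fragmentation `[H]/[N:5]=[C:4](/C(=C)C)[CH2:3][C:1](=O)[NH2:6]>>C=C(C)[C:4]([NH2:5])=[CH2:3].O=[C:1]=[NH:6]`, in which one molecule gives two. How high is the barrier above the reactant, and what is the reaction energy? The RGD1 data set reports no path followed from this saddle point at a DFT level; it assigned the saddle point to this reaction with a trained classifier. The saddle point and the energies are the set's: electronic energies at B3LYP-D3/TZVP in the gas phase, each side as the set optimised it, each molecule on its own. Ours, at B3LYP-D3(BJ)/def2-SVP on the set's geometries, are the bond orders (Wiberg, IAO basis) and the IAO charges.

Begin, as you always do, with the drawn structures. Which bonds change? In the reactant H6 sits on the amide nitrogen N6, and the methylene carbon C3 joins the imine carbon C4 to the carbonyl carbon C1. In the products the former H6 sits on N5. N5-H6 forms, N6-H6 breaks and C3-C1 breaks. What kind of transition state does that give? Count round: N5, C4, C3, C1, N6, H6. The reacting atoms form a ring of six.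

Now, what would you say with the structures alone? The forecaster reasoned that the lone pair on the imine nitrogen should be a good base and should help the transfer. It thought that the amide hydrogen should be given up less readily than the hydrogen of a carboxylic acid, and that the amide's own stabilisation would be lost. The forecaster judged the products to be clearly costlier than the reactant. It concluded that the barrier should exceed those of related acid decarboxylations through such rings. The forecaster expected a late transition state, with H6 largely handed over to N5 and well separated from N6.

How high is the climb? For this case the calculation returns a barrier above the reactant that comes to 46.4 kcal/mol. On the height, the blind forecast of 38.0 kcal/mol for the barrier lies 8.4 kcal/mol under the calculated value. The two sides differ by an 18.5 kcal/mol reaction energy, and the way back has a reverse barrier of 27.9 kcal/mol above the separate products.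

Where does H6 sit at the saddle point? The optimised structure has 1.16 Å for N5-H6 and 1.53 Å for N6-H6 and 1.78 Å for C3-C1 at the transition state. The forecast of 1.15 Å for N5-H6 is 0.01 Å shorter than the calculated value and counts as a hit. For the bond that breaks, the forecast of 1.50 Å for N6-H6 is 0.03 Å shorter than the calculated value and counts as a hit. How far has each bond changed? In bond orders, N5-H6 stands at 63% of its change in bond order, and C3-C1 stands at 33% of its change in bond order.

Answer: a barrier of 46.4 kcal/mol above the reactant at B3LYP-D3/TZVP; a reaction energy of 18.5 kcal/mol at B3LYP-D3/TZVP.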